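`CC(=O)/[CH:5]=[N+:8](/C)[O-:2].[CH:3]#[CH:7]>>CC(=O)[C@@H:5]1[N:8](C)[O:2][CH:7]=[CH:3]1`

`C/[N+:8]([O-:2])=[CH:5]/c1ccc(F)cc1.[CH:3]#[CH:7]>>C[N:8]1[O:2][CH:7]=[CH:3][C@H:5]1c1ccc(F)cc1`

The pair shown is made of two reactions of a single class: each time, from left to right as drawn, a 1,3-dipolar cycloaddition of a nitrone to an alkyne.

The single change between the two structures is the group on C5: the acetyl member carries an acetyl group there, the 4-fluorophenyl member a 4-fluorophenyl group. The left-hand side of each reaction holds two molecules, a nitrone and the alkyne acetylene. In the nitrone, C5 is double-bonded to N8, and N8 is bonded to O2; N8 bears a formal positive charge and O2 a formal negative charge. In the alkyne, a triple bond joins C3 and C7. The right-hand side holds one molecule, an uncharged five-membered ring of C5, N8, O2, C7 and C3. This ring has two bonds absent from the left-hand side: the new bond C5-C3 and the new bond O2-C7. C5-N8 drops to a single bond, and C3-C7 drops to a double bond. No two atoms bonded on the left-hand side end up unbonded on the right-hand side. On both sides, the changed group stands directly on C5, an atom whose bonds change: on the nitrone carbon at the left, on the ring carbon between N8 and C3 at the right. The fluorine atom lies para to the aryl carbon bonded to C5.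

Which member has the lower, that is the more negative, reaction energy is said only for differences above 1.0 kcal/mol; right-hand side less left-hand side, taken between the separate, relaxed molecules of the two sides: that is either member's reaction energy; only the level changes; the reaction energies stay electronic and in the gas phase; reactants and products keep the structures optimised at B3LYP-D3(BJ)/def2-SVP, at whichever level their energy is computed.

The acetyl member has a reaction energy of -48.4 kcal/mol at M06-2X/def2-TZVP, the 4-fluorophenyl member one of -43.8 kcal/mol; the two differ by 4.6 kcal/mol, with the acetyl member the lower.

At ωB97M-V/def2-TZVP the acetyl member shows a reaction energy of -50.4 kcal/mol, the 4-fluorophenyl member one of -46.6 kcal/mol; the two differ by 3.8 kcal/mol, with the acetyl member the lower.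

On paper, the 4-fluorophenyl member's reaction forwards and the acetyl member's backwards add up to an exchange, whose energy is the 4-fluorophenyl member's reaction energy less the acetyl member's.

On going from M06-2X/def2-TZVP to ωB97M-V/def2-TZVP the reaction energy of the acetyl member shifts by -2.0 kcal/mol, the one of the 4-fluorophenyl member by -2.8 kcal/mol; with its sign, the difference is +4.6 kcal/mol before and +3.8 kcal/mol after the change, 0.8 kcal/mol apart.

Within the class (474 counted pairs from 451 reactions), by size, reaction energies shift by 2.8 kcal/mol in the median and differences change by 0.3 kcal/mol; eight in ten differences change by no more than 0.6 kcal/mol; a lower member is named at M06-2X/def2-TZVP in 319 pairs; at ωB97M-V/def2-TZVP that member stays lower in 298, gives way in none, and the call is too close in 21; this pair is one of the pairs counted for the class.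

On a further pair from this class, carry the difference at M06-2X/def2-TZVP over unchanged; eight times out of ten the difference at ωB97M-V/def2-TZVP lies within 0.6 kcal/mol of that; of the 319 ranked pairs the ranking survives in 298; a difference changes by 0.3 kcal/mol in the median, a reaction energy on its own shifts by 2.8 kcal/mol: at least twice as much; what is measured is the change of level, not the error of either level.

This pair's own difference changes by 0.8 kcal/mol between the two settings, outside the rule's 0.6 kcal/mol; the ranking is the same both times: the acetyl member lies lower at M06-2X/def2-TZVP and at ωB97M-V/def2-TZVP.

How often such an estimate holds was counted on some computed cases of the class; for further cases it may hold less often.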